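`COC[C:3]([C-:4](C(F)(F)F)[N+:2](C)=[CH2:7])=[O:5]`

As drawn, C4 carries a trifluoromethyl group and C3 a methoxymethyl group, and the nitrogen N2, which stands between C4 and the methylene carbon C7, carries a methyl group: `COC[C:3]([C-:4](C(F)(F)F)[N+:2](C)=[CH2:7])=[O:5]>>COC[C:3]1=[C:4](C(F)(F)F)[N:2](C)[CH2:7][O:5]1`. As drawn, from left to right, this step is a ring closure of an acyl azomethine ylide to a 4-oxazoline. In the reactant, C3 is a carbonyl carbon, double-bonded to O5 and single-bonded to C4. C4 bears the formal negative charge and N2 the formal positive charge, and N2 is double-bonded to C7. The reactant holds no ring. C7-O5 forms as the one new bond of the step, between the methylene end and the carbonyl oxygen. C4-C3 rises to a double bond. N2-C7 drops to a single bond, and C3-O5 drops to a single bond. The product carries no formal charge on N2 or on C4, and it holds a five-membered ring of C3, C4, N2, C7 and O5. Barriers are told in electronic energy, at B3LYP-D3(BJ)/def2-SVP; the zero of every barrier is the reactant at its lowest located minimum; a solvent model enters by single points alone, on the geometries optimised in the gas phase. This step's barrier is 4.8 kcal/mol in the gas phase and 5.3 kcal/mol in a conductor-like polarizable continuum model of acetonitrile; the shift with the change of medium is +0.5 kcal/mol. In the class as counted, 43 steps, the median of the shifts is +1.2 kcal/mol, and +0.4 kcal/mol to +2.0 kcal/mol is the span of eight in ten; this step belongs to those counted and lies within that span. When a further step of the class is taken up, the class's rule gives that step's barrier in the conductor-like model of acetonitrile as the one in the gas phase plus 1.2 kcal/mol; the margin that goes with the estimate is 0.8 kcal/mol, the span's greatest distance from the median; the margin is on the shift alone, not on how true the continuum model is; more than half of the median shift is margin here (0.8 kcal/mol of 1.2 kcal/mol): the direction carries to a further step, the size much less so. Carried out on this step, the rule gives 4.8 kcal/mol plus 1.2 kcal/mol, that is 6.0 kcal/mol; computed in the conductor-like model of acetonitrile, the barrier is 5.3 kcal/mol, so that 0.7 kcal/mol lies between the two, inside the margin; had nothing been added, only 0.5 kcal/mol would lie between the two: this step is served better without the rule.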